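`C[Si](C)(C)O[C:3](=[CH2:1])[CH2:5][N:6]=[N+:8]=[N-:9]`

Two bonds are on our board: N9-C1 has to form and N6-C5 has to break, in the step `C[Si](C)(C)O[C:3](=[CH2:1])[CH2:5][N:6]=[N+:8]=[N-:9]>>C[Si](C)(C)O[C:3]([CH2:1][N:9]=[N+:8]=[N-:6])=[CH2:5]`. Let us read the left side slowly. C5 carries the azide chain through N6, N8 stands in the middle of that chain, and N9 is its free end. C3 bears the oxygen with its trimethylsilyl group, and C1 is a methylene end, joined to C3 by the double bond. On the right side, C1 holds the chain through N9, N6 is the free end, and C5 is the methylene end. C3-C1 drops to a single bond, and C5-C3 rises to a double bond.

As drawn, from left to right, this step is a [3,3]-sigmatropic shift of an allylic azide (Winstein rearrangement). The molecules on the two sides of this step are the same, though atoms have changed places: the step is degenerate.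

We have a few things to ask. How high does the saddle point between these two ends stand? When one of us says "the barrier", which number is meant? And how far does that number move as we go from one kind of energy to the next?

To fix a starting point, what follows is electronic energy at ωB97M-V/def2-TZVP on geometries from B3LYP-D3(BJ)/def2-SVP in the gas phase, with each barrier counted from the reactant at its lowest located minimum, wherever nothing else is named. The calculation finds a barrier that comes to 29.6 kcal/mol above the reactant at its lowest located minimum, in electronic energy at ωB97M-V/def2-TZVP//B3LYP-D3(BJ)/def2-SVP in the gas phase. This is our reference for everything that comes next on the board.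

Zero-point energy is the vibrational energy that a molecule keeps even in its ground vibrational state. Let us put that term in, and the saddle point stands at a barrier that comes to 28.4 kcal/mol above the reactant at its lowest located minimum, in electronic energy with zero-point energy at ωB97M-V/def2-TZVP//B3LYP-D3(BJ)/def2-SVP in the gas phase. As a shift, at B3LYP-D3(BJ)/def2-SVP in the gas phase, electronic energy with zero-point energy in place of electronic energy lowers the barrier, counted from the reactant at its lowest located minimum, by 1.2 kcal/mol.

Next on the board we write the enthalpy. Here we have a barrier that comes to 27.9 kcal/mol above the reactant at its lowest located minimum, in enthalpy at ωB97M-V/def2-TZVP//B3LYP-D3(BJ)/def2-SVP in the gas phase. As a shift, at B3LYP-D3(BJ)/def2-SVP in the gas phase, enthalpy in place of electronic energy lowers the barrier, counted from the reactant at its lowest located minimum, by 1.7 kcal/mol.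

Now to free energy, with the vibrations treated in the harmonic way. For that kind we note down a barrier that comes to 29.4 kcal/mol above the reactant at its lowest located minimum, in free energy (harmonic, 1 atm) at ωB97M-V/def2-TZVP//B3LYP-D3(BJ)/def2-SVP in the gas phase. In shift form, at B3LYP-D3(BJ)/def2-SVP in the gas phase, free energy (harmonic, 1 atm) in place of electronic energy moves the barrier, counted from the reactant at its lowest located minimum, by 0.2 kcal/mol: the two values count as about the same.

The low modes are the next thing we can treat differently. With them handled after Grimme, the line on our board becomes a barrier that comes to 29.0 kcal/mol above the reactant at its lowest located minimum, in free energy (low modes after Grimme, 1 atm) at ωB97M-V/def2-TZVP//B3LYP-D3(BJ)/def2-SVP in the gas phase.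

The standard state is the final change on our list. Taking the harmonic free energy, we write a barrier that comes to 29.4 kcal/mol above the reactant at its lowest located minimum, in free energy (harmonic, 1 M) at ωB97M-V/def2-TZVP//B3LYP-D3(BJ)/def2-SVP in the gas phase. With the Grimme low modes, we write a barrier that comes to 29.0 kcal/mol above the reactant at its lowest located minimum, in free energy (low modes after Grimme, 1 M) at ωB97M-V/def2-TZVP//B3LYP-D3(BJ)/def2-SVP in the gas phase.

Where does the step lead? The step has a 0.0 kcal/mol reaction energy between the minima at the two ends of the path, in electronic energy at ωB97M-V/def2-TZVP//B3LYP-D3(BJ)/def2-SVP in the gas phase. The path shows a 0.0 kcal/mol reaction energy between the minima at the two ends of the path, in electronic energy at B3LYP-D3(BJ)/def2-SVP in the gas phase.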